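On seeing `COC(=O)C[N+:5](=[CH2:3])[O-:8].O=C[CH:7]=[CH2:4]>>COC(=O)C[N:5]1[CH2:3][C@H:7](C=O)[CH2:4][O:8]1`, the forecaster reasoned that the electronic make-up of the two molecules should decide how far apart the reacting ends would stand at the saddle point.

As drawn, from left to right, this step is a 1,3-dipolar cycloaddition of a nitrone to an alkene. Partner A is `[CH2:3]=[N+:5]([O-:8])CC(=O)OC`, which bears C3, N5 and O8, and partner B is `[CH2:4]=[CH:7]C=O`, which bears C4 and C7.

Read off the drawing, partner A has a methylene end, C3, double-bonded to N5, which carries the formal plus charge. O8 on the same nitrogen carries the formal minus charge, and the ester group hangs from N5 through a methylene group. Partner B is a three-carbon chain capped by an aldehyde: the formyl group sits on C7, and C4 is the bare methylene end of the double bond. Two bonds form, C3-C7 and O8-C4, and these close a five-membered ring made of N5, C3, C7, C4 and O8, with the nitrogen joined directly to the oxygen. The double bonds C3-N5 and C7-C4 each drop to a single bond in the product.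

The forecaster reasoned that the aldehyde group would make C4 the electrophilic end of partner B and that O8 would be the nucleophilic end of partner A. It thought that this pairing would lead the approach, so O8-C4 should stand clearly shorter at the saddle point. The forecaster judged C7 to be the less electrophilic carbon and the harder one to reach, so C3-C7 should stay the longer of the two. The forecaster reasoned that this kind of addition should go easily and that counting from the weakly bound complex of the partners would add to the barrier. The forecaster concluded from the two lengths that the saddle point should be central.

Now the calculation. The path runs in one stage. Unless the sentence names something else, read every energy as enthalpy at ωB97M-V/def2-TZVP on geometries from B3LYP-D3(BJ)/def2-SVP in the gas phase and every barrier as measured from the complex of the two partners.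

The height of the climb comes next, and the barrier in enthalpy above the complex of the two partners in the gas phase, always with the saddle point and the minima on both sides as optimised at B3LYP-D3(BJ)/def2-SVP, comes to 7.3 kcal/mol at B3LYP-D3(BJ)/def2-SVP, 8.7 kcal/mol at M06-2X/6-311+G(d,p), 9.0 kcal/mol at ωB97X-D/6-311+G(d,p), 7.8 kcal/mol at ωB97X-D/def2-SVP and 8.8 kcal/mol at ωB97M-V/def2-TZVP. The blind forecast of 13.0 kcal/mol for the barrier in enthalpy above the complex of the two partners at ωB97M-V/def2-TZVP//B3LYP-D3(BJ)/def2-SVP in the gas phase came out 4.2 kcal/mol too high. Over the whole step there is a reaction energy that comes to -26.8 kcal/mol between the minima at the two ends of the path, in enthalpy at ωB97M-V/def2-TZVP//B3LYP-D3(BJ)/def2-SVP in the gas phase.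

What does it cost to bend the two molecules into shape? The electronic distortion energy of partner B at B3LYP-D3(BJ)/def2-SVP in the gas phase, 11.0 kcal/mol, is smaller than that of partner A, 13.2 kcal/mol. Set against that bending is an electronic interaction energy of -26.2 kcal/mol between the two distorted partners at the transition state at B3LYP-D3(BJ)/def2-SVP in the gas phase.

Then the orbitals. Partner A brings the HOMO of partner A at -6.1 eV at B3LYP-D3(BJ)/def2-SVP and the LUMO of partner A at -0.7 eV at B3LYP-D3(BJ)/def2-SVP. Partner B brings the HOMO of partner B at -7.2 eV at B3LYP-D3(BJ)/def2-SVP and the LUMO of partner B at -2.1 eV at B3LYP-D3(BJ)/def2-SVP. Across the two pairings, the gap from the HOMO of partner B to the LUMO of partner A at B3LYP-D3(BJ)/def2-SVP, 6.4 eV, is larger than the gap from the HOMO of partner A to the LUMO of partner B at B3LYP-D3(BJ)/def2-SVP, 4.0 eV.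

On to the geometry. The saddle point is the endo form, with the aldehyde carbonyl group s-cis to the C7-C4 double bond and the reacting atoms in a ring of five. The optimised structure has a C3-C7 distance of 2.32 Å at the transition state. The forecast of 2.35 Å for C3-C7 came out 0.03 Å too long, which counts as a hit. The other new bond stands with an O8-C4 distance of 1.89 Å. The forecast of 2.10 Å for O8-C4 came out 0.21 Å too long. For scale, the finished ring has a C3-C7 distance of 1.57 Å at the product end of the path and an O8-C4 distance of 1.44 Å.

Lengths tell one part of the story, and bond orders tell another. By bond order is meant the Wiberg bond order in the IAO basis, by charge the IAO charge, at B3LYP-D3(BJ)/def2-SVP. The new bonds appear as C3-C7 with a bond order of 0.30 at the transition state and O8-C4 with a bond order of 0.49. The bonds of the old framework appear as C3-N5 with a bond order of 1.44, C7-C4 with a bond order of 1.39 and N5-O8 with a bond order of 1.16.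

The two carbons of the new carbon-carbon link can be followed by charge. At the methylene end of partner A the calculation has a charge of -0.25 e on C3 at the reactant end of the path and a charge of -0.15 e on C3 at the transition state. At the formyl-bearing carbon of partner B it has a charge of -0.22 e on C7 at the reactant end of the path and a charge of -0.27 e on C7 at the transition state.

That leaves the question of where on the path the saddle point stands. C3-C7 has covered 30% of the way to its product bond order, and O8-C4 has covered 48% of the way to its product bond order. On average the two forming bonds stand at 39% of their change in bond order. The step comes with a synchronicity of 0.77 at the transition state. The blind forecast that the transition state would be central does not hold: the saddle point is early.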